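Notes to self on a cycloaddition that can go two ways. Begin with what is drawn. The nitrone is `C/[N+:9]([O-:5])=[CH:7]/C1CC1` and the alkyne is `c1coc([C:6]#[CH:8])n1`. In the nitrone, N9 bears a methyl group and the oxygen O5, with a formal plus on N9 and a formal minus on O5. C7 is doubly bonded to N9 and carries one hydrogen and a cyclopropyl ring. In the alkyne, C6 and C8 share the triple bond; C6 bears the oxazolyl ring and C8 bears a hydrogen.

The fork comes from the two ends of the nitrone, C7 and O5, meeting the two alkyne carbons in either of two pairings. On the path named substituted carbon at oxygen, C7-C8 forms and O5-C6 forms, giving `C[N:9]1[O:5][C:6](c2ncco2)=[CH:8][C@@H:7]1C1CC1`. On the path named substituted carbon at carbon, C7-C6 forms and O5-C8 forms, giving `C[N:9]1[O:5][CH:8]=[C:6](c2ncco2)[C@@H:7]1C1CC1`. Both products hold a five-membered ring made of N9, O5, C7, C6 and C8. In both, C7-N9 drops to a single bond, and a double bond joins C6 and C8. The oxazolyl-bearing carbon is bonded to O5 in one product and to C7 in the other.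

Now to what one would expect from the structures alone. The forecaster reasoned that the frontier orbital coefficients of the nitrone would be larger on C7 than on O5, which is right for the LUMO but mistaken for the HOMO, where the oxygen has the larger coefficient. It thought that those of the alkyne would be polarised toward C8. It expected that pairing large with large would join C7 to C8 and close O5 onto C6. The forecaster thought that the other pairing would bring the cyclopropyl group on C7 up against the oxazolyl-bearing C6. The forecaster judged that the oxazolyl ring would polarise the alkyne only mildly. The forecaster expected that the substituted carbon at oxygen path would have the lower barrier, and it guessed a figure for the gap between the two.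

The setting, unless another is named: electronic energy, ωB97M-V/def2-TZVP//B3LYP-D3(BJ)/def2-SVP, the gas phase, with a barrier measured from the separated molecules. On the order of the two barriers: the blind forecast that the substituted carbon at oxygen path would have the lower barrier does not hold: the barrier in electronic energy above the separated molecules at ωB97M-V/def2-TZVP//B3LYP-D3(BJ)/def2-SVP in the gas phase on the substituted carbon at carbon path, 7.2 kcal/mol, is lower than that on the substituted carbon at oxygen path, 11.9 kcal/mol. The blind forecast of 2.5 kcal/mol for the gap by which the substituted carbon at oxygen path would lie below the other, both barriers taken in electronic energy above the separated molecules at ωB97M-V/def2-TZVP//B3LYP-D3(BJ)/def2-SVP in the gas phase, came out 7.2 kcal/mol too large.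

Next, the saddle points themselves, where the reacting atoms form a ring of five atoms on both paths. A reminder for reading the lengths: C6 bears the oxazolyl ring on both paths and C8 bears the hydrogen, so the partner of C7 differs. Where C7-C8 forms, the optimised structure has C7-C8 at 2.09 Å and O5-C6 at 2.26 Å at the transition state of the substituted carbon at oxygen path. Where C7-C6 forms, the saddle point has C7-C6 at 2.27 Å and O5-C8 at 2.02 Å at the transition state of the substituted carbon at carbon path.

Back to the energies for the verdict. The substituted carbon at carbon path is favoured over the substituted carbon at oxygen path, of the paths computed, and the barrier in electronic energy above the separated molecules at ωB97M-V/def2-TZVP//B3LYP-D3(BJ)/def2-SVP in the gas phase of the substituted carbon at carbon path lies 4.7 kcal/mol below that of the substituted carbon at oxygen path. What about the product side? The reaction energy in electronic energy between the separate, relaxed molecules of the two sides at ωB97M-V/def2-TZVP//B3LYP-D3(BJ)/def2-SVP in the gas phase on the substituted carbon at oxygen path, -51.9 kcal/mol, is higher than that on the substituted carbon at carbon path, -56.8 kcal/mol.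

Now, what sets the two saddle points apart? One convention for the next question: by bond order is meant the Wiberg bond order in the IAO basis, at B3LYP-D3(BJ)/def2-SVP. How far have the forming bonds come? The mean share of their change in bond order that the two forming bonds have made at the transition state of the substituted carbon at oxygen path, 31%, and that at the transition state of the substituted carbon at carbon path, 30%, are about the same. On position along the path, the transition state is early in both paths. And how evenly do the two forming bonds come along on each path? The synchronicity at the transition state of the substituted carbon at carbon path, 0.95, is larger than that at the transition state of the substituted carbon at oxygen path, 0.75. Bond by bond, at the transition state of the substituted carbon at oxygen path, C7-C8 is further along than O5-C6, while O5-C8 and C7-C6 are about equally far along at the transition state of the substituted carbon at carbon path.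

The same two paths also carry a second pair of barriers: the barrier in electronic energy above the separated molecules at B3LYP-D3(BJ)/def2-SVP in the gas phase on the substituted carbon at carbon path, 2.4 kcal/mol, is lower than that on the substituted carbon at oxygen path, 6.8 kcal/mol.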